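Question: how high does the barrier of `C=[CH:4][CH2:6][NH:9][CH:5]=O>>[NH:9]=[CH2:6].C=[CH:4][CH:5]=O` come out when it is estimated from reactions that change the same bonds, and how does that estimate stand beside the calculation?

Answer. Begin with the drawings. In the reactant `C=[CH:4][CH2:6][NH:9][CH:5]=O`, the methylene carbon C6 sits between the vinyl carbon C4 and the nitrogen N9, and N9 carries the formyl carbon C5. In the products `[NH:9]=[CH2:6]` and `C=[CH:4][CH:5]=O`, C5 is attached to C4 and C6 remains with N9 alone. So C5-C4 forms, C6-C4 breaks and N9-C5 breaks, while C6-N9 rises to a double bond. The four atoms C4, C5, N9 and C6 are the ones that react, and at the transition state they form a ring of four atoms. Which other reactions change the same bonds?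

The members of the class share this much: C5-C4 forms, C6-C4 and N9-C5 break, and C6-N9 changes its bond order, from one reactant molecule, in the RGD1 data set, computed anew at B3LYP-D3(BJ)/def2-SVP. Nothing else is shared by rule. The numbers of the class are counted over 31 of the reactions of this class from the RGD1 data set that we have computed anew, each with a path of our own that joins its two ends.

The lengths come before the energies. How long is the forming bond at the saddle points counted there? The spread runs from a 10th-percentile C5-C4 length of 1.68 Å at the transition states of the class to a 90th-percentile C5-C4 length of 2.18 Å. For the two breaking bonds the count yields a median C6-C4 length of 2.07 Å and a median N9-C5 length of 1.60 Å.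

What do these counts say about the present saddle point, and what does its own optimised geometry show? For the forming bond, the class card's estimate of 1.97 Å for C5-C4 at the transition state, made without this reaction, came out 0.21 Å too long. For the carbon-carbon bond that breaks, the class card's estimate of 2.12 Å for C6-C4 at the transition state, made without this reaction, came out 0.16 Å too long. For the bond between nitrogen and the formyl carbon, the class card's estimate of 1.59 Å for N9-C5 at the transition state, made without this reaction, came out 0.07 Å too short. The optimised saddle point itself has 1.76 Å for C5-C4 and 1.96 Å for C6-C4 and 1.66 Å for N9-C5 at the transition state. Within that structure, C6-C4 at the transition state, 1.96 Å, is longer than C5-C4, 1.76 Å. As to its place along the path, this is a central transition state.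

Now the energies, and with them a convention: unless something else is named, an energy here is an electronic energy at ωB97M-V/def2-TZVP on geometries from B3LYP-D3(BJ)/def2-SVP in the gas phase, and a barrier is counted from the minimum at the reactant end of the path. The anchor is a median barrier of the class of 84.1 kcal/mol in electronic energy above the minimum at the reactant end of the path. Beside it stands a median reaction energy of the class of 18.3 kcal/mol in electronic energy.

How does the card serve for this reaction? In the comparison, the class card's estimate of 84.1 kcal/mol for the barrier in electronic energy above the minimum at the reactant end of the path at ωB97M-V/def2-TZVP//B3LYP-D3(BJ)/def2-SVP in the gas phase, made without this reaction, came out 11.8 kcal/mol too low. How reliable is such a procedure over the reactions counted? Testing it on itself yields a mean absolute error of 12.4 kcal/mol for the card's own estimate of the barrier in electronic energy (the median of the other members), each member left out in turn.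

Finally the case's own energies. Between the two ends of the path the calculation finds a reaction energy of 32.8 kcal/mol in electronic energy between the minima at the two ends of the path at ωB97M-V/def2-TZVP//B3LYP-D3(BJ)/def2-SVP in the gas phase. The climb to the four-atom ring comes out as a barrier of 95.9 kcal/mol in electronic energy above the minimum at the reactant end of the path at ωB97M-V/def2-TZVP//B3LYP-D3(BJ)/def2-SVP in the gas phase.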